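`Fc1ccccc1[C:5]#[N+:3][N-:6][CH:9]=[CH2:4]`

Reading the drawing, an ortho-fluorophenyl group sits on C5, with the fluorine on the ring carbon next to the one bonded to C5. A vinyl group sits on N6, with C9 as its inner carbon and C4 as its methylene end. The step as drawn: `Fc1ccccc1[C:5]#[N+:3][N-:6][CH:9]=[CH2:4]>>Fc1ccccc1[C:5]1=[N:3][N:6]=[CH:9][CH2:4]1`. The step drawn here, read from left to right, is a 1,5-electrocyclisation of an N-vinyl nitrile imine.

The left side is one open-chain molecule. Its three-atom unit runs from C5 through N3 to N6, with a formal plus on N3, a formal minus on N6, and a triple bond between C5 and N3. The right side is also one molecule: a five-membered ring holding two adjacent nitrogens, with no formal charges anywhere.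

The one new bond is C5-C4, which joins the aryl-bearing carbon to the methylene end and closes the ring. No connection between two atoms is lost. The remaining drawn changes are in bond multiplicity: C5-N3 is triple on the left and double on the right, N6-C9 rises to a double bond, and C9-C4 drops to a single bond. At the reacting carbons, C4 carries two hydrogens and no substituent, and C9 carries one hydrogen.

In this class one molecule becomes another; the level is B3LYP-D3(BJ)/def2-SVP in the gas phase, for geometries and harmonic frequencies too; both reaction energies are differences between the reactant and the product, each at its lowest located minimum, product side less reactant side. The correction of this step is +1.4 kcal/mol: its reaction energy is -38.7 kcal/mol in electronic energy and -37.3 kcal/mol with zero-point energy. Zero-point energy is what vibrations hold even at absolute zero; the number of molecules stays the same, so no free motion is traded for vibration: the correction comes from vibrations that have grown stiffer or softer. Over all 14,077 computed steps in which one molecule becomes another, whatever their class, none larger than 26 non-hydrogen atoms, 0.0 kcal/mol is the median correction, and from -0.9 kcal/mol to +1.8 kcal/mol lie four in five; so a step of no known class is estimated by its electronic reaction energy unchanged, with 1.8 kcal/mol as the margin. Narrowed to this class (133 counted steps) the median correction is +1.5 kcal/mol and four in five fall between +1.2 kcal/mol and +1.7 kcal/mol; the step told here stands inside that range. To estimate the reaction energy with zero-point energy of a further step of this class, add 1.5 kcal/mol to its electronic reaction energy and allow 0.3 kcal/mol, that range's farthest reach from its median; neither margin says how accurate a reaction energy is at this level: each measures the spread of the correction. Here the rule by the count of molecules leaves -38.7 kcal/mol as it stands, and the calculation gives -37.3 kcal/mol: a gap of 1.4 kcal/mol, inside that rule's margin of 1.8 kcal/mol. By the class's median, -38.7 kcal/mol plus 1.5 kcal/mol, the estimate for this step is -37.2 kcal/mol: a gap of 0.1 kcal/mol to the computed -37.3 kcal/mol, inside the class's margin of 0.3 kcal/mol; of the two the class's rule lands nearer. With the geometries unchanged, a better level, ωB97M-V/def2-TZVP, gives this step an electronic reaction energy of -50.9 kcal/mol.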